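Start with what hangs on the atoms that matter in `C/[C:8](N)=[N:5]\[NH:9][CH:4]=O`. C8 carries a methyl group and an amino group, and it is double-bonded to N5. N5 bears no hydrogen; its two neighbours are C8 and N9, the second through a nitrogen-nitrogen single bond. N9 bears one hydrogen and the formyl group, whose carbon is C4. Reading along the chain, the four atoms run C8, N5, N9, C4, with the methyl and amino groups at one end and the carbonyl oxygen at the other. The step as drawn is `C/[C:8](N)=[N:5]\[NH:9][CH:4]=O>>C[C@:8]1(N)[N:5]([CH:4]=O)[NH:9]1`. The steps of its class are taken from two public data sets and computed anew: those in which the same pattern of bonds between the same elements forms, breaks and changes in order.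

As a chemist I read this as a formyl group changing nitrogens, with a ring closing in the same step. N9-C4 breaks, which takes the formyl group off N9. C4-N5 forms, which puts that same formyl carbon on the neighbouring nitrogen. N9-C8 forms, which ties N9 back to the carbon at the far side of N5. C8-N5 drops to a single bond. The methyl group, the amino group and the carbon-oxygen double bond of the formyl group stay as drawn, and so does the nitrogen-nitrogen bond. At the saddle point the reacting atoms form a ring of four atoms.

The product is `C[C@:8]1(N)[N:5]([CH:4]=O)[NH:9]1`. New in it is a three-membered ring of C8, N5 and N9. C8 is now a drawn stereocentre bearing methyl, amino and two ring nitrogens, N5 bears the formyl group, and N9 bears its hydrogen.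

Gas phase, electronic energies, barriers from the minimum at the reactant end of the path; the geometries come from B3LYP-D3(BJ)/def2-SVP.

This step's barrier reads 63.5 kcal/mol at M06-2X/def2-TZVP and 64.7 kcal/mol at ωB97M-V/def2-TZVP, a move by +1.2 kcal/mol. The 101 steps of its class computed alike show -0.8 kcal/mol in the median for that change, eight of ten between -1.9 kcal/mol and +0.4 kcal/mol: this step lies over the upper end of that span. Add the class's median to a barrier at M06-2X/def2-TZVP: in eight of ten or more of these steps the sum lay within 1.2 kcal/mol of the barrier at ωB97M-V/def2-TZVP; on a next step of the class allow for as much. For this step the sum is 62.7 kcal/mol and the barrier at ωB97M-V/def2-TZVP 64.7 kcal/mol: 2.0 kcal/mol apart, outside the allowance; taken as it is, the barrier at M06-2X/def2-TZVP misses that at ωB97M-V/def2-TZVP by 1.2 kcal/mol; this step is itself among the 101 steps counted.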